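`N=[C:6]=[CH:8][CH3:5].[NH:4]=[CH2:9]`

Look with me at the ring of atoms in which the bonds change: at the saddle point the reacting atoms H5, N4, C9, C8, C6 and C5 close a ring of six atoms. You can trace it in the labelled reaction `N=[C:6]=[CH:8][CH3:5].[NH:4]=[CH2:9]>>[H]/N=[C:6]1/[CH:8]([CH2:9][NH2:4])[CH2:5]1`.

What are the two molecules? One is `[CH3:5][CH:8]=[C:6]=N`, a chain in which the methyl carbon C5 is joined to C8, and C8 to C6, which carries the terminal nitrogen. The other is `[CH2:9]=[NH:4]`, simply C9 bound to N4. And the product? It is `[H]/N=[C:6]1\[CH2:5][CH:8]1[CH2:9][NH2:4]`, a three-membered carbon ring with an aminomethyl arm on C8.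

Now read off what has to happen. Three bonds form: C8-C9 forms and ties the two molecules, C5-C6 forms and gives the small ring, and N4-H5 forms on the nitrogen. One bond breaks: C5-H5 breaks, giving up the hydrogen that N4 takes. Meanwhile C9-N4 drops to a single bond, and C8-C6 drops to a single bond.

How high is the barrier of such a step, and how does the number depend on the level you name beside it? Those are the open questions. A word on conventions before any energy: the level is B3LYP-D3(BJ)/def2-SVP in the gas phase and the energies are given in electronic energy, unless something else is named; a barrier is counted from the separated molecules.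

Take the barriers in turn, you will see three of them. In the calculation, with the saddle point and the minima on both sides kept as optimised at B3LYP-D3(BJ)/def2-SVP, the barrier in electronic energy above the separated molecules in the gas phase comes to 49.3 kcal/mol at B3LYP-D3(BJ)/def2-SVP, 53.4 kcal/mol at B3LYP/def2-SVP and 57.7 kcal/mol at ωB97M-V/def2-TZVP.

What does the dispersion term do within the pair that shares its basis set? Here at B3LYP-D3(BJ)/def2-SVP, in electronic energy, the D3(BJ) dispersion term lowers the barrier, counted from the separated molecules, by 4.2 kcal/mol.

And the remaining level against the geometry's own? There, set against B3LYP-D3(BJ)/def2-SVP, ωB97M-V/def2-TZVP//B3LYP-D3(BJ)/def2-SVP raises the barrier, counted from the separated molecules, by 8.4 kcal/mol, both in electronic energy in the gas phase.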